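The reactant `C[C:6](C)([OH:2])[CH2:7][C:8](=O)O` carries a hydroxyl group and two methyl groups on C6. A methylene carbon, C7, joins C6 to the carboxyl carbon C8, which bears a carbonyl oxygen and a hydroxyl group of its own. The products are the alkene `[CH2:7]=[C:6](C)C` and `O=[C:8](O)[OH:2]`. To get there, C8-O2 forms, C7-C8 breaks and C6-O2 breaks, while C6-C7 rises to a double bond. The four atoms O2, C6, C7 and C8 make up the ring of the transition state, and the hydrogen on O2 stays where it is.

What would one expect from these structures alone? The forecaster reasoned that the hydroxyl oxygen is a nucleophile and the carboxyl carbon an electrophile, so that the opening move should be the making of the new carbon-oxygen bond. It reasoned that this bond would change before the old carbon-oxygen bond at the tertiary carbon gives way. The forecaster pictured a path in two stages over one saddle point, with bond making expected in the opening stage and the rupture of the other two bonds expected in the closing one. The forecaster concluded that the transition state would be late. On the cost, the forecaster argued that a four-centre event should be expensive where neither a hydrogen shuttle nor a solvent could help charge separation, and it guessed its barrier on that reasoning.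

Two conventions are needed to follow the path. On energies, the level is B3LYP-D3(BJ)/def2-SVP in the gas phase and the energies are given in electronic energy, unless something else is named; a barrier is counted from the minimum at the reactant end of the path. On bonding, bond orders are Wiberg bond orders in the IAO basis.

The place to look near the reactant end is the ring itself, with the oxygen standing between its two carbon partners: at 26% of the stretch of the path in which the bonds change the electronic energy at B3LYP-D3(BJ)/def2-SVP in the gas phase is 41.4 kcal/mol above the minimum at the reactant end of the path, with C8-O2 at 1.84 Å (bond order 0.29), C7-C8 at 1.55 Å (0.90), C6-O2 at 1.71 Å (0.76).

Next comes the question where the top of the path lies. The calculation places it as follows: the transition state comes at 58% of the stretch of the path in which the bonds change. On the position of the saddle point, the blind forecast that the transition state would be late does not hold: judged by how far the bond changes have come, the transition state is central.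

How high is that top? The calculation gives a barrier of 65.6 kcal/mol in electronic energy above the minimum at the reactant end of the path at B3LYP-D3(BJ)/def2-SVP in the gas phase. On the same geometries it gives a barrier of 67.3 kcal/mol in electronic energy above the minimum at the reactant end of the path at ωB97M-V/def2-TZVP//B3LYP-D3(BJ)/def2-SVP in the gas phase. On the height, the blind forecast of 52.0 kcal/mol for the barrier in electronic energy above the minimum at the reactant end of the path at B3LYP-D3(BJ)/def2-SVP in the gas phase came out 13.6 kcal/mol too low.

The sequence of the bond changes can be asked bond by bond. For the two bonds to oxygen, C8-O2 reaches half of its change at 45% of the stretch of the path in which the bonds change, and C6-O2 reaches half of its change at 46% of that stretch. For the carbon-carbon bond, C7-C8 reaches half of its change at 68% of that stretch. As for its place in the sequence, along the path C7-C8 lags behind C8-O2, and along the path C7-C8 lags behind C6-O2. On the two bonds to oxygen, the blind forecast that C8-O2 would change before C6-O2 along the path does not hold: along the path C8-O2 and C6-O2 change together. On the form of the path, the forecast that the path would run in two stages does not hold: the path has a single stage.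

What remains is the product end, where the thing to look at is how the two fragments stand to each other across the former ring: at 98% of the stretch of the path in which the bonds change the electronic energy at B3LYP-D3(BJ)/def2-SVP in the gas phase is 37.7 kcal/mol above the minimum at the reactant end of the path, with C8-O2 at 1.37 Å (bond order 0.99), C7-C8 at 2.30 Å (0.08), C6-O2 at 2.44 Å (0.01).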